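On the left of `Clc1ccccc1[C:6]#[N+:8][CH-:9][C:3]1=[C:5]([CH3:7])CCC1>>Clc1ccccc1/[CH:6]=[N:8]/[CH:9]=[C:3]1/CCC[C:5]1=[CH2:7]`, the nitrile carbon C6 carries a chlorophenyl ring and is triply bonded to N8, which bears a formal positive charge. Next to N8 stands C9, which bears the formal negative charge and is joined to C3. C3 is doubly bonded to C5, and C5 carries the methyl group C7, with H7 among its hydrogens. Both alkene carbons belong to a carbon ring. That ring is five-membered.

The step drawn here, read from left to right, is a [1,6] shift of hydrogen from a methyl group, cis to the dipole on the far carbon of the vinyl group, to the nitrile carbon of a C-vinyl nitrile ylide, giving a 2-azatriene.

H7-C6 forms and H7-C7 breaks. The chain between these two carbons runs through C5, C3, C9 and N8, and its drawing changes in the same step: C7-C5 rises to a double bond, C3-C9 rises to a double bond, C5-C3 drops to a single bond, and C6-N8 drops from a triple to a double bond. How far apart do the two carbons stand as H7 passes between them, and how far has each bond to H7 changed at that point? What happens along the chain, and what charge does H7 carry?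

Two reference distances frame the transfer: an H7-C7 distance of 1.10 Å at the reactant end of the path and an H7-C6 distance of 1.10 Å at the product end of the path. The optimised saddle point has a single imaginary frequency of 1127i cm-1. Its geometry shows H7-C6 at 1.42 Å and H7-C7 at 1.30 Å at the transition state.

Bond orders measure the progress of each change. The charges are IAO charges and the bond orders are of Wiberg's kind, in the IAO basis, at B3LYP-D3(BJ)/def2-SVP. H7-C6 has made 43% of its change in bond order at the transition state, and H7-C7 has made 44% of its change in bond order. H7-C7 and H7-C6 are about equally far along at the transition state, with a synchronicity of 0.98 at the transition state. Along the chain, the same structure has C7-C5 with a bond order of 1.24 at the transition state, C3-C9 with a bond order of 1.27 and C5-C3 with a bond order of 1.50. The bond to nitrogen on the ylide side appears as C9-N8 with a bond order of 1.44.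

The travelling hydrogen comes next, with H7 with a charge of 0.13 e at the reactant end of the path and H7 with a charge of 0.14 e at the transition state. The carbon it leaves has C7 with a charge of -0.39 e at the reactant end of the path and C7 with a charge of -0.36 e at the transition state, and the carbon it reaches has C6 with a charge of -0.02 e at the reactant end of the path and C6 with a charge of -0.01 e at the transition state.

Where does this structure lie between reactant and product? The saddle point is central, and the path has a single stage.

How high is the barrier, and where does the step end? Here the level is ωB97M-V/def2-TZVP//B3LYP-D3(BJ)/def2-SVP in the gas phase, energies are told in electronic energy and a barrier is measured from the minimum at the reactant end of the path, save where something else is named. The climb to the saddle point comes out as a barrier of 15.5 kcal/mol above the minimum at the reactant end of the path, in electronic energy at ωB97M-V/def2-TZVP//B3LYP-D3(BJ)/def2-SVP in the gas phase. The step closes with a -23.6 kcal/mol reaction energy between the minima at the two ends of the path, in electronic energy at ωB97M-V/def2-TZVP//B3LYP-D3(BJ)/def2-SVP in the gas phase.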